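`CO[C:6]1=[CH:9][C:7](=O)[C@@H:8]1C1OCCO1>>CO/[C:6]([CH:9]=[C:7]=O)=[CH:8]\C1OCCO1`

`CO[C:6]1=[CH:9][C:7](=O)[C@H:8]1CC#N>>CO/[C:6]([CH:9]=[C:7]=O)=[CH:8]\CC#N`

Read from left to right, both reactions drawn here are of one class: each is an electrocyclic ring opening of a cyclobutenone to a vinylketene.

Same in both, the 1,3-dioxolan-2-yl member and the cyanomethyl member: the reactant is a cyclobutenone, a four-membered carbon ring with a ring carbonyl and a methoxy group. Going round the ring: C6 holds the methoxy group and is double-bonded to C9, C9 carries one hydrogen and joins the carbonyl carbon C7, C7 joins C8, and C8 closes back to C6. The bond changes are also shared. C7-C8 breaks, and no new bond forms between atoms that were apart. C7-C9 rises to a double bond, giving the ketene unit at C7. C6-C8 rises to a double bond. C9-C6 drops to a single bond.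

The one change between the members is the group on C8, an atom that loses its bond to C7 and stays bonded to C6. The 1,3-dioxolan-2-yl member has a five-membered ring with two oxygens there, bonded through the carbon between them. The cyanomethyl member has a methylene carrying a cyano group. Each product is an open-chain vinylketene, with the methoxy group still on C6 and the varied group on the alkene carbon C8.

All barriers here are electronic energies from one level, B3LYP-D3(BJ)/def2-SVP; at 1.0 kcal/mol or less a gap counts as too close to call; the energies in both media rest on the geometries optimised in the gas phase; for either member a barrier is the height above the reactant at its lowest located minimum.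

The barriers in the gas phase are 24.7 kcal/mol for the 1,3-dioxolan-2-yl member and 23.3 kcal/mol for the cyanomethyl member: the cyanomethyl member has the lower one, by 1.4 kcal/mol.

For the 1,3-dioxolan-2-yl member the barrier in a conductor-like polarizable continuum model of toluene is 25.7 kcal/mol, for the cyanomethyl member it is 24.1 kcal/mol; the cyanomethyl member's is the lower by 1.6 kcal/mol.

Going from the gas phase to the conductor-like model of toluene, the barrier of the 1,3-dioxolan-2-yl member moves by +1.0 kcal/mol, that of the cyanomethyl member by +0.8 kcal/mol; with its sign, as the cyanomethyl member's barrier less the 1,3-dioxolan-2-yl member's, the gap reads -1.4 kcal/mol and then -1.6 kcal/mol: a move of 0.2 kcal/mol.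

Taking the counted pairs of the class together, 350 pairs of 307 reactions, the same change of medium moves a barrier by 0.8 kcal/mol in the median and a pair's gap by 0.2 kcal/mol, sizes without sign; eight of ten gaps move by 0.4 kcal/mol or less; of the 237 pairs whose gap is called in the gas phase, the order is kept in the conductor-like model of toluene by 224, turned round by none and too close to call for 13; this pair is among those counted.

With a further pair of the class in view, the gap in the conductor-like model of toluene is usually found within 0.4 kcal/mol of the gap in the gas phase; against a gap's 0.2 kcal/mol, a barrier's own median move is 0.8 kcal/mol: twice as much or more; these numbers leave aside how near the continuum model comes to the truth.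

This pair's gap moves by 0.2 kcal/mol, within the 0.4 kcal/mol that eight of ten keep; the order of the two holds, with the cyanomethyl member the lower in the gas phase as in the conductor-like model of toluene.

How often such an estimate holds was counted on some computed cases of the class; for further cases it may hold less often.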